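On seeing `c1cc(CC)oc1/[CH:4]=[CH:1]/[C:8](=O)c1cc(oc1C)C.O(C)C(=O)C[S-:6]>>CCc1ccc([C@H:4]([S:6]CC(=O)OC)/[CH:1]=[C:8](/[O-])c2cc(oc2C)C)o1`, the forecaster thought of a sulfur anion attacking C4, with charge pushed through C1 and C8 onto the carbonyl oxygen. This is a conjugate addition of a thiolate to an unsaturated carbonyl compound.

The drawn structures can be read directly. The substrate carries two furan rings, one on C4 with an ethyl group and one on C8 with two methyl groups. The thioglycolate thiolate bears its formal negative charge on S6, and a methylene group links S6 to the ester group. As drawn, C4-S6 forms, C4-C1 and the carbonyl bond between C8 and oxygen each fall to a single bond, and C1-C8 becomes a double bond. The formal negative charge stands on S6 in the reactants and on the oxygen attached to C8 in the product.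

The forecaster pictured the anion held to the substrate by weak contacts with polarised carbon-hydrogen groups. It reasoned that the barrier would mainly reflect the reorganisation needed to bring sulfur onto C4 and to twist and pyramidalise the alkene. It expected some of those contacts to be lost as well. The forecaster judged thiolates to be soft, polarisable nucleophiles that should add readily to enones. It reasoned that the ester group would withdraw charge from sulfur and weaken the nucleophile. The forecaster argued that the furan ring on C4 would donate into the alkene and make C4 less electrophilic. It expected the furan ring on C8 to reduce the acceptor strength of the carbonyl group. The forecaster thought that the enolate would delocalise charge well. For the forming bond, the forecaster argued that thiolate additions gave long, loose transition states, so it expected C4-S6 to remain considerably longer there than a finished sulfur-carbon single bond.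

The energies and geometries rest on OrbMol v2, a neural network potential. The potential aims to copy ωB97M-V with def2-TZVPD. Energies and geometries both include a correction from a small network trained on related steps at the potential's target DFT level. The measure is gas-phase electronic energy, from the complex of both partners.

How high is the saddle point? The calculation arrives at an activation barrier of 6.0 kcal/mol. The blind guess of 7.0 kcal/mol for the barrier lay 1.0 kcal/mol too high. For the step as a whole, the computed result is a 2.9 kcal/mol reaction energy between the path's two minima. A single conformer and arrangement of the partners was followed, and a lower one may exist.

How far have the bonds changed at the transition state? GFN2-xTB yielded both the charges and the Wiberg bond orders. The optimised structure there has a C4-S6 bond order of 0.40 in the transition state, a C4-C1 bond order of 1.41 and a C1-C8 bond order of 1.26. Between the partners, the thioglycolate thiolate has given up electron density at the saddle point, and the substrate has taken up electron density at the saddle point.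

The remaining question concerns the length of the new bond. The product side of the calculation yields C4-S6 of length 1.89 Å at the product end. The saddle point has C4-S6 at 2.31 Å. The guess of 2.45 Å for C4-S6 was 0.14 Å too long.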